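Read from left to right, `Cl[C:1](=[CH2:3])[CH:8]=[O:5].CCO[CH:4]=[CH2:6]>>CCO[C@H:4]1[O:5][CH:8]=[C:1](Cl)[CH2:3][CH2:6]1` places a chlorine atom on C1 and an ethoxy group, through its oxygen, on C4. As drawn, from left to right, this step is a hetero-Diels-Alder reaction of a heterodiene with an alkene. The heterodiene `[CH2:3]=[C:1](Cl)[CH:8]=[O:5]` is an unsaturated aldehyde: the aldehyde carbon C8 bears one hydrogen and a double bond to O5, and a single bond joins it to C1. C1 carries the chlorine and a double bond to the methylene end C3. The four atoms O5, C8, C1 and C3 make up a chain of alternating double and single bonds, with O5 and C3 as its two ends. The alkene `[CH2:6]=[CH:4]OCC` is ethyl vinyl ether: C4 bears one hydrogen and the ethoxy oxygen, and its double bond joins it to the methylene end C6. Neither reactant contains a ring. The chlorine stands on C1, an inner atom of the heterodiene and the neighbour of the end atom C3, whereas the ethoxy group stands directly on C4, an end of the alkene. Two bonds form in this step, and nothing breaks. C3-C6 forms and joins the two methylene ends. O5-C4 forms and joins the aldehyde oxygen to the carbon that bears the ethoxy group. C3-C1 drops to a single bond, and so does C6-C4. C8-O5 also drops to a single bond, while C1-C8 rises to a double bond. The product `CCO[C@@H:4]1[CH2:6][CH2:3][C:1](Cl)=[CH:8][O:5]1` contains a new six-membered ring with one oxygen, O5, and C4 now bears two oxygens, O5 and the ethoxy oxygen. The geometries come from B3LYP-D3(BJ)/def2-SVP; the barriers, electronic energies in the gas phase, count from the separated molecules. This step's barrier is 8.2 kcal/mol at B3LYP-D3(BJ)/def2-SVP and 15.6 kcal/mol at ωB97M-V/def2-TZVP: it moves by +7.4 kcal/mol. Of its class 153 steps are computed alike: for them that move has a median of +7.1 kcal/mol, and eight of ten lie between +6.2 kcal/mol and +8.0 kcal/mol: this step lies inside that span. Add the class's median to a barrier at B3LYP-D3(BJ)/def2-SVP: in eight of ten or more of these steps the sum lay within 0.9 kcal/mol of the barrier at ωB97M-V/def2-TZVP; on a next step of the class allow for as much. This step's own sum, 15.3 kcal/mol, misses its barrier at ωB97M-V/def2-TZVP by 0.3 kcal/mol: within the allowance.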